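Begin at the reactant end of the path, before any bond has started to change. You have two separate molecules in front of you, and the reaction as drawn, with its reacting atoms labelled, is `C[c:7]1[n:6][n:2][cH:8][n:1][n:9]1.N#CC[CH:4]=[CH2:11]>>C[C@@:7]12[N:6]=[N:2][C@@H:8]([N:1]=[N:9]1)[C@H:4](CC#N)[CH2:11]2`. As drawn, from left to right, this step is a Diels-Alder reaction of an azine with an alkene.

What is the azine here? It is `C[c:7]1[n:6][n:2][cH:8][n:1][n:9]1`, a six-membered ring of four nitrogens and two carbons. Walk round it and you meet C7, N6, N2, C8, N1 and N9, and then C7 again. So the two ring carbons stand opposite each other, with two nitrogens between them on either route. What do those carbons carry? C7 bears a methyl group, and C8 bears a hydrogen.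

And the alkene? It is `[CH2:11]=[CH:4]CC#N`, with its double bond between C4 and C11. C11 is a methylene end, with two hydrogens and no other group. C4 carries one hydrogen and a cyanomethyl chain. The methylene group of that chain sits next to C4, and the cyano group sits on that methylene, so the cyano group stands one carbon away from the reacting atom.

Which atoms meet? Two bonds form. C7-C11 forms between the ring carbon with the methyl group and the methylene end of the alkene. C8-C4 forms between the ring carbon with the hydrogen and the alkene carbon with the chain.

What happens to the bonds already there? Every other change in this step is one of bond order. C11-C4 drops to a single bond. In the ring, C7-N6, C7-N9, N1-C8 and N2-C8 each drop to a single bond. N6-N2 rises to a double bond, and N9-N1 rises to a double bond.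

What do you hold at the product end? It is `C[C@:7]12[CH2:11][C@@H:4](CC#N)[C@H:8]([N:1]=[N:9]1)[N:2]=[N:6]2`, a bicyclic molecule with all four nitrogens still in it. C7 and C8 are the bridgeheads, and three two-atom bridges link them: N6 and N2, N9 and N1, C11 and C4. C7 now has the methyl carbon, N6, N9 and C11 as its neighbours. C8 has its hydrogen, N2, N1 and C4. C4 carries the cyanomethyl chain on the carbon bridge, right beside the bridgehead C8.

Counted from the complex of the two partners, the energies are electronic, at B3LYP-D3(BJ)/def2-SVP in the gas phase; how far a bond has come is measured by the share made of its change in Wiberg bond order from end to end of the path. The barrier comes to 16.6 kcal/mol, the reaction energy to -17.0 kcal/mol. The saddle point has C7-C11 at 2.14 Å (bond order 0.37) and C8-C4 at 2.15 Å (bond order 0.36). 39%: so far, on the mean, the two forming bonds have come at the saddle point; over 210 steps of the class, computed alike, the median is 42%, and the middle eight tenths run from 39% to 44%: this step lies at the lower edge of that span, within a point of its end. Of these steps the half with a reaction energy of -7.0 kcal/mol or under has its saddle points at a median of 41%, the other half at 43%: in this class the bonds have come less far at the saddle points of the more downhill steps; this step is of the more downhill half. Beside two other classes computed alike, from the most downhill on, each with its median reaction energy and the median of how far the bonds have come at its saddle points: an epoxidation of an alkene by a peracid (the Prilezhaev reaction), 120 steps: -52.6 kcal/mol, 28%; a 1,3-dipolar cycloaddition of an azide to an alkene, 434 steps: -21.0 kcal/mol, 35%; this step's class, 210 steps: -7.0 kcal/mol, 42%. In this step's class the bonds have come within 3 points of the class's median in eight of ten or more of the steps: so much to allow for on a next step of the class; less far the more downhill that next step is. At the more reliable ωB97M-V/def2-TZVP the median reaction energy for this step's class would be about -13 kcal/mol in place of -7.0 kcal/mol.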